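In `C[O:5][C:9](=O)[CH:6](C)[C:8]#N` the carbon C6 carries three different neighbours besides its hydrogen: a methyl group, the cyano carbon C8 and the ester carbonyl carbon C9. C9 in turn holds the methoxy oxygen O5. The products are `C[CH:6]=[C:9]=O` and `C[O:5][C:8]#N`, and a reading of the two sides gives the bookkeeping of the step. The methoxy oxygen ends up on the cyano carbon, so O5-C8 forms. The cyano group leaves its carbon, so C6-C8 breaks, and the methoxy group leaves the carbonyl carbon, so C9-O5 breaks. What remains of the ester is the fragment in which C6-C9 rises to a double bond, next to the carbonyl double bond that C9 already had. At the saddle point the reacting atoms O5, C8, C6 and C9 form a ring of four atoms.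

The saddle point and the minima on both sides of it were optimised at B3LYP-D3(BJ)/def2-SVP in the gas phase; every other level enters as a single point on those geometries. Two questions are then open for this case. How high is the barrier for an exchange in which two bonds break and one bond forms within one step? And how does the number depend on the level at which it is quoted?

As a convention for what comes next, energies are given in electronic energy at B3LYP-D3(BJ)/def2-SVP in the gas phase, unless something else is named, and a barrier is counted from the minimum at the reactant end of the path.

The shifts are taken up ahead of the barriers themselves, beginning with the level that keeps the basis set of the geometry. There, in electronic energy in the gas phase, the change from B3LYP-D3(BJ)/def2-SVP to B3LYP/def2-SVP//B3LYP-D3(BJ)/def2-SVP moves the barrier, counted from the minimum at the reactant end of the path, by 0.4 kcal/mol, which counts as about the same. For the remaining level, in electronic energy in the gas phase, the change from B3LYP-D3(BJ)/def2-SVP to M06-2X/def2-TZVP//B3LYP-D3(BJ)/def2-SVP raises the barrier, counted from the minimum at the reactant end of the path, by 5.1 kcal/mol.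

With the shifts in hand, the absolute values can be set side by side in the same order of levels: on the geometries optimised at B3LYP-D3(BJ)/def2-SVP, the saddle point's and those of the minima on both sides, the barrier in electronic energy above the minimum at the reactant end of the path in the gas phase comes to 82.8 kcal/mol at B3LYP-D3(BJ)/def2-SVP, 83.2 kcal/mol at B3LYP/def2-SVP and 87.9 kcal/mol at M06-2X/def2-TZVP.

The energy balance between the two ends of the path is a separate matter. At the geometry's own level the calculation arrives at a reaction energy in electronic energy between the minima at the two ends of the path at B3LYP-D3(BJ)/def2-SVP in the gas phase that comes to 49.0 kcal/mol. The first single point yields a reaction energy in electronic energy between the minima at the two ends of the path at B3LYP/def2-SVP//B3LYP-D3(BJ)/def2-SVP in the gas phase that comes to 48.1 kcal/mol. The second single point has a reaction energy in electronic energy between the minima at the two ends of the path at M06-2X/def2-TZVP//B3LYP-D3(BJ)/def2-SVP in the gas phase that comes to 48.7 kcal/mol.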